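Read off the structures as drawn, the reaction `COC(=O)[N-:8][N+:3](C)=[CH2:5].Br[C:7]#[CH:2]>>COC(=O)[N:8]1[N:3](C)[CH2:5][C:7](Br)=[CH:2]1` has a methoxycarbonyl group on the anionic nitrogen N8, a methyl group on the cationic nitrogen N3, and two hydrogens on the methylene carbon C5, which is double-bonded to N3. N8 and N3 are joined to each other, so C5, N3 and N8 form a chain with a formal positive charge at its centre and a formal negative charge at one end: the reactant `[CH2:5]=[N+:3](C)[N-:8]C(=O)OC` is an azomethine imine. The carbonyl carbon of the ester group is bonded directly to N8, and the methoxy oxygen is bonded to that same carbon. The other reactant, `[CH:2]#[C:7]Br`, is a terminal alkyne with two distinct ends: C7 carries bromine, C2 carries hydrogen, and the two carbons share a triple bond.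

The chain has two ends, C5 and N8, and the alkyne has two ends, C7 and C2, which leaves two ways of pairing them. The product `COC(=O)[N:8]1[CH:2]=[C:7](Br)[CH2:5][N:3]1C` shows the pairing taken here: the methylene carbon C5 is bonded to the bromine-bearing C7, and the ester-bearing N8 is bonded to the hydrogen-bearing C2. C5-C7 forms and N8-C2 forms in the same step. The ring of the product has five atoms: N8, N3, C5, C7 and C2. C5-N3 drops to a single bond, and C7-C2 drops to a double bond. The bromine stays on C7, the methyl group on N3 and the ester group on N8. The formal charges on N3 and N8 are absent from the product as drawn.

How high does the saddle point between these structures stand?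

Energies are electronic, at B3LYP-D3(BJ)/def2-SVP; the barrier is counted from the complex of the two partners; each number in a solvent rests on single points at the gas-phase geometries and is set against the gas phase; 0.5 kcal/mol or less counts as about the same. The calculation finds a barrier of 7.9 kcal/mol in the gas phase. With the conductor-like model, acetonitrile raises the barrier by 2.0 kcal/mol; toluene raises it by 1.0 kcal/mol. With SMD, acetonitrile raises the barrier by 0.7 kcal/mol; toluene lowers it by 0.1 kcal/mol: the second counts as about the same as in the gas phase. Between the conductor-like model and SMD the barrier differs most for acetonitrile: by 1.3 kcal/mol, SMD's being the lower. By charge is meant the IAO charge. The labelled atoms are, as drawn, C5, N3 and N8 of the chain and C7 and C2 of the alkyne; at them C5-C7 forms, N8-C2 forms, C5-N3 drops to a single bond and C7-C2 drops to a double bond. The labelled atoms bear 0.17 e less charge, whatever its sign, at the transition state than at the reactant end of the path. In every 100 steps computed alike whose labelled atoms bear over 0.10 e less charge, signs aside, at the transition state, acetonitrile in the conductor-like model lowers the barrier in 31, raises it in 33 and leaves it about the same in 36: this step belongs to the 33 with the higher barrier; in SMD acetonitrile raises this step's barrier.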